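Look at the ring of five reacting atoms at the saddle point of this step, `COC(=O)[N:8]=[N+:2]=[N-:3].C/[CH:1]=[CH:5]\C1CCC1>>COC(=O)[N:8]1[N:2]=[N:3][C@@H:1](C)[C@H:5]1C1CCC1`: N8, N2 and N3 from the azide, C1 and C5 from the alkene.

The step drawn here, read from left to right, is a 1,3-dipolar cycloaddition of an azide to an alkene.

What can you read off the drawing? In the azide, N8, N2 and N3 form a chain, with N8 at one end and N3 at the other. N8 carries the ester group. In the alkene, C1 and C5 are the two carbons of the double bond; C1 carries the methyl group and C5 carries the cyclobutyl group. Which bonds form? Two of them, N8-C5 and N3-C1, and these join the two ends of the chain to the two carbons. In the same step, C5-C1 drops to a single bond, and so does N8-N2.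

Where does the calculation stand? The saddle point and the minima on both sides were optimised at B3LYP-D3(BJ)/def2-SVP in the gas phase. Every other level here is a single point on those optimised structures. Two questions are open for you. How high is the barrier at each level? And how far does each level stand from the level of the geometry?

What follows is electronic energy at B3LYP-D3(BJ)/def2-SVP in the gas phase, with each barrier counted from the separated molecules, wherever nothing else is named. The climb from the two molecules to the saddle point comes out as a 12.0 kcal/mol barrier in electronic energy above the separated molecules at B3LYP-D3(BJ)/def2-SVP in the gas phase. Now the first single point, where the calculation gives a 20.0 kcal/mol barrier in electronic energy above the separated molecules at B3LYP/def2-SVP//B3LYP-D3(BJ)/def2-SVP in the gas phase. The second single point brings a 16.9 kcal/mol barrier in electronic energy above the separated molecules at ωB97X-D/def2-SVP//B3LYP-D3(BJ)/def2-SVP in the gas phase.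

Now turn to the other end of the step, with the levels in the same order. The calculation arrives at a reaction energy of -30.7 kcal/mol in electronic energy between the separate, relaxed molecules of the two sides at B3LYP-D3(BJ)/def2-SVP in the gas phase. The first single point yields a reaction energy of -22.1 kcal/mol in electronic energy between the separate, relaxed molecules of the two sides at B3LYP/def2-SVP//B3LYP-D3(BJ)/def2-SVP in the gas phase. The second brings a reaction energy of -37.7 kcal/mol in electronic energy between the separate, relaxed molecules of the two sides at ωB97X-D/def2-SVP//B3LYP-D3(BJ)/def2-SVP in the gas phase.

Last come the shifts against the level of the geometry, again one level after the other. What does the dispersion term do to the barrier? At B3LYP-D3(BJ)/def2-SVP, in electronic energy, the D3(BJ) dispersion term lowers the barrier, counted from the separated molecules, by 8.0 kcal/mol. And what happens at the second single point? In electronic energy in the gas phase, the change from B3LYP-D3(BJ)/def2-SVP to ωB97X-D/def2-SVP//B3LYP-D3(BJ)/def2-SVP raises the barrier, counted from the separated molecules, by 4.9 kcal/mol. Outside that comparison, ωB97M-V/def2-TZVP, which benchmarks usually find more accurate, gives this step a barrier of 19.5 kcal/mol and a reaction energy of -33.1 kcal/mol on the same geometries.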